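Let us begin with what the forecaster could see, and what not. It had the drawn structures, the list of bonds that change, the level and the medium. It had no number of the calculation.

You can read the same drawing yourself. The reactant is `CN(C)[C:3](=[CH2:1])[CH:7](N)[CH2:5][NH2:4]`. C1 is the methylene end of a double bond to C3, and C3 carries the dimethylamino group. C3 is bonded to C7, which bears an amino group, and C7 is bonded to C5, whose neighbour N4 holds H4. The products are `CN(C)/[C:3]([CH3:1])=[CH:7]/N` and `[NH:4]=[CH2:5]`. What has to happen between these pictures? C1-H4 forms, N4-H4 breaks and C7-C5 breaks. C3-C1 drops to a single bond, while C7-C3 rises to a double bond and C5-N4 rises to a double bond. How many atoms are involved? Six, and they make a ring at the transition state.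

Now the forecast. The forecaster pictured one cyclic shift of electrons around that ring, with no charges that would need stabilising. The forecaster thought that the dimethylamino group should make the methylene end a good taker of hydrogen. It reasoned that the carbon-carbon single bond would have to be stretched a good deal until the hydrogen shift could compensate, and that this should cost energy. The forecaster expected the hydrogen to sit roughly in the middle between its two partners. From this it concluded that the transition state would be central.

What does the saddle point look like? The calculation gives lengths of 1.25 Å for C1-H4 and 1.53 Å for N4-H4 and 1.89 Å for C7-C5 at the transition state. To speak of bond orders you need a convention: bond orders are Wiberg bond orders in the IAO basis and charges are IAO charges, at B3LYP-D3(BJ)/def2-SVP on the data set's geometries. For the hydrogen's new bond the calculation gives a bond order of 0.60 for C1-H4 at the transition state, and for the carbon-carbon bond a bond order of 0.59 for C7-C5. On how far each has come: C1-H4 has made 63% of its change in bond order, and C7-C5 has made 38% of its change in bond order. For all three: the three forming and breaking bonds have made 56% of their change in bond order on average.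

How high is the saddle point? One convention comes beforehand: unless something else is named, an energy here is an electronic energy at B3LYP-D3/TZVP in the gas phase, and a barrier is counted from the reactant as the data set optimised it on its own. Bond orders and charges are ours, at B3LYP-D3(BJ)/def2-SVP on the geometries of the RGD1 data set; the energies are that set's own, at B3LYP-D3/TZVP; the set assigned the saddle point to this reaction with a trained classifier, and it reports no path followed from it at a DFT level. With that said, the calculation gives a 43.8 kcal/mol barrier in electronic energy at B3LYP-D3/TZVP in the gas phase (above the reactant as the data set optimised it on its own). For the two sides it gives a reaction energy in electronic energy at B3LYP-D3/TZVP in the gas phase (between the molecules of the two sides, each as the data set optimised it on its own) that comes to 19.9 kcal/mol. For the way back it gives a 23.9 kcal/mol reverse barrier in electronic energy at B3LYP-D3/TZVP in the gas phase (above the separate products, each as the data set optimised it on its own).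

Now go through the items one at a time. On the look of the transition state: the blind forecast that the transition state would be central holds: the transition state is central. On the hydrogen's new bond: the blind forecast of 1.40 Å for C1-H4 at the transition state was 0.15 Å too long, which counts as a hit. On the breaking carbon-carbon bond: the forecast of 2.10 Å for C7-C5 was 0.21 Å too long. On the barrier: the blind forecast of 36.0 kcal/mol for the barrier in electronic energy at B3LYP-D3/TZVP in the gas phase (above the reactant as the data set optimised it on its own) was 7.8 kcal/mol too low.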